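`Fc1ccccc1/[N:7]=[CH:8]/[O:2][c:1]1ccccc1>>Fc1ccccc1[N:7]([CH:8]=[O:2])[c:1]1ccccc1`

`c1cc[c:1]([O:2]/[CH:8]=[N:7]/C2CCC2)cc1>>c1cc[c:1]([N:7](C2CCC2)[CH:8]=[O:2])cc1`

Each of the two reactions drawn here, read from left to right, is a Chapman rearrangement.

The single change between the two structures is the group on N7: a 2-fluorophenyl group in the 2-fluorophenyl member, a cyclobutyl group in the cyclobutyl member. Each reactant is a phenyl formimidate. A phenyl ring is attached through its ring carbon C1 to the oxygen O2, O2 is bonded to C8, and C8, which bears one hydrogen, is joined by a double bond to N7. This whole portion is the same in the two reactants. The 2-fluorophenyl group is a benzene ring attached to N7 through one ring carbon, with the fluorine on the neighbouring ring carbon. The cyclobutyl group is a saturated ring of four carbons. It is attached to N7 through one of those carbons.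

In both reactions the phenyl ring passes from oxygen to nitrogen: C1-N7 forms and C1-O2 breaks. C8 stays bonded to both O2 and N7, while O2-C8 rises to a double bond and C8-N7 drops to a single bond. The varied group thus sits directly on a reacting atom, N7, which gains a bond. The products are two formamides, in each of which N7 carries C8, the phenyl ring and the group it already bore in the reactant.

Each structure is optimised at B3LYP-D3(BJ)/def2-SVP, and the harmonic frequencies are computed on it at the same level; two barriers that lie 1.0 kcal/mol or less apart count as too close to call; a barrier means, for both members, the height above the reactant at its lowest located minimum; the level B3LYP-D3(BJ)/def2-SVP and the gas phase hold for every barrier here; a zero-point-corrected energy holds the electronic energy and the zero-point energy of the harmonic vibrations.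

The 2-fluorophenyl member's barrier stands at 43.1 kcal/mol and the cyclobutyl member's at 44.9 kcal/mol in electronic energy: the two lie 1.8 kcal/mol apart, and the 2-fluorophenyl member has the lower barrier.

In the zero-point-corrected energy the barrier is 41.4 kcal/mol for the 2-fluorophenyl member and 43.0 kcal/mol for the cyclobutyl member; the 2-fluorophenyl member's is the lower by 1.6 kcal/mol.

From electronic energy to the zero-point-corrected energy the 2-fluorophenyl member's barrier moves by -1.7 kcal/mol and the cyclobutyl member's by -1.9 kcal/mol; the gap between the two, counted as the cyclobutyl member's barrier less the 2-fluorophenyl member's, changes from +1.8 kcal/mol to +1.6 kcal/mol, by 0.2 kcal/mol.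

With 178 pairs of 132 reactions of this class counted, a barrier's move has a median size of 1.6 kcal/mol, a gap's move one of 0.2 kcal/mol, and eight of ten gaps move by no more than 0.3 kcal/mol; counted over the 99 pairs whose gap is called in electronic energy: the same order in the zero-point-corrected energy in 86, the other order in none, too close to call in 13; the count holds this pair too.

Turning to a further pair of the class, take the gap in electronic energy as the estimate of the gap in the zero-point-corrected energy, usually to within 0.3 kcal/mol; a single barrier is another matter: its median move, 1.6 kcal/mol, is at least twice the gap's, 0.2 kcal/mol; these numbers are on the change of the kind of energy alone, not on how true the harmonic treatment is.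

With 0.2 kcal/mol, the move of this pair's gap lies within the 0.3 kcal/mol that eight of ten keep; the 2-fluorophenyl member has the lower barrier in electronic energy and in the zero-point-corrected energy alike: the order holds.

How often such an estimate holds was counted on some computed cases of the class; for further cases it may hold less often.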